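On seeing `c1c(-c2n[c:4](c(-c3nnnn3CC)s2)[O-:5])cc(F)cc1.C[CH2:3][Br:7]>>n1nnc(n1CC)-c1sc(-c2cccc(c2)F)n[c:4]1[O:5][CH2:3]C.[Br-:7]`, the forecaster pictured O5 attacking C3 from the side opposite the bromine.

The change drawn is an SN2 attack on an alkyl halide by an aryloxide.

The substrate is built on a five-membered ring of sulfur, nitrogen and three carbons. Its C4 stands beside the ring nitrogen and bears O5, which carries the negative charge. The carbon next to C4 bears a tetrazole ring with an ethyl group, and the ring carbon between sulfur and nitrogen bears a fluorophenyl group. In the bromoethane, C3 is the methylene carbon that holds Br7. O5-C3 forms and C3-Br7 breaks.

How strongly should O5 attack? The forecaster reasoned that O5 would be a weak nucleophile. The forecaster argued that its charge should spread into the ring, with help from the ring nitrogen and the tetrazole ring. The forecaster expected an oxygen like that of a phenoxide or one even less basic. The forecaster judged the driving force to be small. The methyl group on C3 was thought to add a small penalty. The forecaster concluded with one figure for the barrier.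

What should the transition state look like? With a weak nucleophile and little driving force, the forecaster expected it to be fairly central to slightly late. The carbon-bromine bond should be stretched beyond its normal length. The forming carbon-oxygen bond should be long.

The source of geometries and energies is OrbMol v2 (a neural network potential). For the energies, barriers start from the partners' complex, in gas-phase electronic energy, unless noted.

What is the barrier? The computation yields a barrier of 17.2 kcal/mol. The blind forecast of 18.0 kcal/mol for the barrier was 0.8 kcal/mol too high. The path started from one starting conformer.

How much bonding does the saddle point hold? GFN2-xTB gave both the charges and the Wiberg bond orders. The computed structure has an O5-C3 bond order of 0.30 in the transition state, a C3-Br7 bond order of 0.54 and a C4-O5 bond order of 1.36.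

And the charge on each partner? The substrate has given up charge at the saddle point, and the bromoethane has taken up charge at the saddle point.

Which distance belongs to the new bond to oxygen? The optimised saddle point has O5-C3 of length 2.05 Å at the saddle point. The guess of 2.00 Å for O5-C3 lay 0.05 Å too short. For comparison, the computation yields O5-C3 measuring 1.44 Å in the path's last minimum.

What remains is the bond to bromine. Its two distances are C3-Br7 at 1.97 Å at the reactant end and C3-Br7 at 2.47 Å at the transition state. The forecast of 2.35 Å for C3-Br7 came out 0.12 Å too short. The potential imitates ωB97M-V with def2-TZVPD.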